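Before any numbers, I look at what hangs on the reacting atoms. The whole change is drawn here: `c1cc(/[CH:1]=[CH:4]\[O:2][CH2:3][C:9]#[CH:7])ccn1>>c1cc([C@H:1]([CH:7]=[C:9]=[CH2:3])[CH:4]=[O:2])ccn1`. A pyridine ring sits on C1, and C1 is joined by a double bond to C4. C4 carries O2, so this half of the molecule is an enol ether with the ring at its far end. On the other side of O2 stands the methylene carbon C3. C3 is joined to C9, and C9 is triple-bonded to C7, the alkyne carbon that carries one hydrogen. Read along the chain, C1, C4, O2, C3, C9 and C7 make six atoms in a row.

Comparing the two sides of the arrow, C1-C7 forms and O2-C3 breaks. Around them, C4-O2 rises to a double bond and C1-C4 drops to a single bond. C3-C9 and C9-C7 appear in the product as the two double bonds of an allene. C1 now bears the ring, the aldehyde carbon C4 and the allene.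

As drawn, from left to right, this step is a propargyl Claisen-type [3,3]-sigmatropic rearrangement to an allene.

The forecaster reasoned that the new carbonyl would supply the main driving force. It expected two penalties to trim the energy released: the allene in the product and the lost conjugation between the pyridine ring and the enol ether double bond. The forecaster concluded that the step should run downhill, though less steeply than a simple allyl vinyl ether rearrangement would. For the barrier, the forecaster thought the pyridine ring on C1 should help. It expected the alkyne end to be a slightly poorer partner than an alkene, and that this would raise the barrier a little.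

How high is the climb, then? For what comes next, energies are given in electronic energy at ωB97M-V/def2-TZVP//B3LYP-D3(BJ)/def2-SVP in the gas phase, unless something else is named, and a barrier is counted from the reactant at its lowest located minimum. The climb to the saddle point comes out as a barrier of 33.5 kcal/mol in electronic energy above the reactant at its lowest located minimum at ωB97M-V/def2-TZVP//B3LYP-D3(BJ)/def2-SVP in the gas phase. The blind forecast of 28.0 kcal/mol for the barrier in electronic energy above the reactant at its lowest located minimum at ωB97M-V/def2-TZVP//B3LYP-D3(BJ)/def2-SVP in the gas phase came out 5.5 kcal/mol too low.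

The geometries can stay as they are while the method changes. With the saddle point and the minima on both sides kept as optimised at B3LYP-D3(BJ)/def2-SVP, the barrier in electronic energy above the reactant at its lowest located minimum in the gas phase comes to 28.1 kcal/mol at B3LYP-D3(BJ)/def2-SVP, 27.0 kcal/mol at B3LYP-D3(BJ)/def2-TZVP, 33.9 kcal/mol at M06-2X/6-311+G(d,p), 33.7 kcal/mol at M06-2X/6-31G(d) and 33.5 kcal/mol at ωB97M-V/def2-TZVP. Each of those methods can also be read against the one that made the geometries. Set against B3LYP-D3(BJ)/def2-SVP, B3LYP-D3(BJ)/def2-TZVP//B3LYP-D3(BJ)/def2-SVP lowers the barrier, counted from the reactant at its lowest located minimum, by 1.1 kcal/mol, both in electronic energy in the gas phase. Next, set against B3LYP-D3(BJ)/def2-SVP, M06-2X/6-31G(d)//B3LYP-D3(BJ)/def2-SVP raises the barrier, counted from the reactant at its lowest located minimum, by 5.6 kcal/mol, both in electronic energy in the gas phase. And finally, set against B3LYP-D3(BJ)/def2-SVP, M06-2X/6-311+G(d,p)//B3LYP-D3(BJ)/def2-SVP raises the barrier, counted from the reactant at its lowest located minimum, by 5.8 kcal/mol, both in electronic energy in the gas phase.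

Now to where the step leads, the allene aldehyde `C=C=C[C@H](C=O)c1ccncc1`. The step carries a -18.3 kcal/mol reaction energy in electronic energy between the minima at the two ends of the path at ωB97M-V/def2-TZVP//B3LYP-D3(BJ)/def2-SVP in the gas phase. The path also shows a -18.1 kcal/mol reaction energy in electronic energy between the minima at the two ends of the path at B3LYP-D3(BJ)/def2-SVP in the gas phase. The calculation adds a -18.8 kcal/mol reaction energy in electronic energy between the separate, relaxed molecules of the two sides at ωB97M-V/def2-TZVP//B3LYP-D3(BJ)/def2-SVP in the gas phase. The blind forecast of -13.0 kcal/mol for the reaction energy in electronic energy between the separate, relaxed molecules of the two sides at ωB97M-V/def2-TZVP//B3LYP-D3(BJ)/def2-SVP in the gas phase came out 5.8 kcal/mol too high.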